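`Cl[C:9]#[N+:7][O-:2].O=C1CCC[CH:3]=[C:5]1F>>O=C1CCC[C@H:3]2[O:2][N:7]=[C:9](Cl)[C@@:5]12F`

`Cl[C:9]#[N+:7][O-:2].C[C:5]1=[CH:3]CCCC1=O>>C[C@:5]12C(=O)CCC[C@H:3]1[O:2][N:7]=[C:9]2Cl`

Each of the two reactions drawn here, read from left to right, is a 1,3-dipolar cycloaddition of a nitrile oxide to an alkene.

Same in the fluoro member and the methyl member: the nitrile oxide, with chlorine on C9, C9 triple-bonded to a positive N7, and N7 single-bonded to a negative O2. The other partner also has one skeleton in both, a six-membered carbon ring holding a ketone and the double bond C5-C3. C5 is bonded directly to the ketone carbon, C3 carries a hydrogen, and three methylene groups link C3 back round to the ketone carbon.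

Bonds, for both members: C9-C5 forms and O2-C3 forms. C5-C3 drops to a single bond, and C9-N7 is drawn as a double bond in the product. Nothing is drawn as breaking outright.

The one change is the group on C5: a fluorine atom in the fluoro member, a methyl group in the methyl member. It sits directly on a reacting atom, one end of the new C9-C5 bond, and next to the ketone carbon.

Each product is bicyclic: a new ring of five atoms, O2, N7, C9, C5 and C3, shares C5-C3 with the six-membered ketone ring. Chlorine stays on C9, and C3 and C5 are drawn as stereocentres.

The geometries come from B3LYP-D3(BJ)/def2-SVP for both levels; the zero of both barriers is the separated molecules; two barriers that lie 1.0 kcal/mol or less apart count as too close to call; electronic energy and the gas phase apply to every barrier here.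

At B3LYP-D3(BJ)/def2-SVP one finds a barrier of 4.3 kcal/mol for the fluoro member and of 2.7 kcal/mol for the methyl member, a gap of 1.6 kcal/mol with the methyl member as the lower.

For the fluoro member the barrier at B3LYP-D3(BJ)/def2-TZVP is 6.6 kcal/mol, for the methyl member it is 5.5 kcal/mol; between the two lies a gap of 1.1 kcal/mol, the methyl member being the lower.

The barriers move by +2.3 kcal/mol for the fluoro member and by +2.8 kcal/mol for the methyl member between B3LYP-D3(BJ)/def2-SVP and B3LYP-D3(BJ)/def2-TZVP: the gap (the methyl member's barrier less the fluoro member's) goes from -1.6 kcal/mol to -1.1 kcal/mol and so moves by 0.5 kcal/mol.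

With 781 pairs of 884 reactions of this class counted, a barrier's move has a median size of 2.8 kcal/mol, a gap's move one of 0.3 kcal/mol, and eight of ten gaps move by no more than 0.7 kcal/mol; the order that is called at B3LYP-D3(BJ)/def2-SVP, in 445 pairs, stands at B3LYP-D3(BJ)/def2-TZVP in 378, is turned round in none and is too close to call in 67; this pair is one of those counted.

Should a further pair of this class come up, the gap at B3LYP-D3(BJ)/def2-SVP stands for the gap at B3LYP-D3(BJ)/def2-TZVP, give or take 0.7 kcal/mol in eight cases of ten; a single barrier is another matter: its median move, 2.8 kcal/mol, is at least twice the gap's, 0.3 kcal/mol; the 0.7 kcal/mol comes from the spread of the gaps' moves and says nothing of the error of either level.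

With 0.5 kcal/mol, the move of this pair's gap lies within the allowance of 0.7 kcal/mol; the methyl member has the lower barrier at B3LYP-D3(BJ)/def2-SVP and at B3LYP-D3(BJ)/def2-TZVP alike: the order holds.

How often such an estimate holds was counted on some computed cases of the class; for further cases it may hold less often.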